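Two bonds have to be made in `COC(=O)[C:1](C#N)=[N+:8]=[N-:2].C[Se][CH:9]=[CH2:4]>>COC(=O)[C@:1]1(C#N)[N:8]=[N:2][CH2:4][C@H:9]1[Se]C`: C1-C9 and N2-C4. No bond breaks as drawn. C1-N8 drops to a single bond, and C9-C4 drops to a single bond. N8-N2 is drawn double on both sides of the arrow.

Which atoms are these? In the diazo compound `COC(=O)[C:1](C#N)=[N+:8]=[N-:2]`, C1 is the diazo carbon, and it carries the ester group and the cyano group. N8 is the central nitrogen, with a formal positive charge, and N2 is the terminal nitrogen, with a formal negative charge. In the other reactant, `[CH2:4]=[CH:9][Se]C`, C9 is the vinyl carbon that bears the methylseleno group and one hydrogen, and C4 is the methylene end.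

Which end meets which? The new bonds join the diazo carbon to the carbon that bears selenium, and the terminal nitrogen to the methylene end.

What does that build? The product `COC(=O)[C@:1]1(C#N)[N:8]=[N:2][CH2:4][C@H:9]1[Se]C` is a ring of five atoms, running C1, N8, N2, C4, C9 and back to C1. Its one ring double bond lies between the two nitrogens, and no atom in it bears a formal charge. C1 has four neighbours as drawn: the ester carbon, the cyano carbon, N8 and C9. C9 has C1, C4, selenium and a hydrogen. Both carbons are stereocentres. The ester, cyano and methylseleno groups stay where they stood, and none of the bonds that hold them takes part.

How do the reacting atoms stand at the saddle point? C1, N8, N2, C4 and C9 form a ring of five atoms there, and the ester carbonyl group is s-trans to the C1-N8 bond. The two new bonds belong to the same step.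

How high is that saddle point?

Energies are electronic, at B3LYP-D3(BJ)/def2-SVP; the barrier is counted from the complex of the two partners; each number in a solvent rests on single points at the gas-phase geometries and is set against the gas phase; 0.5 kcal/mol or less counts as about the same.

The calculation finds a barrier of 22.4 kcal/mol in the gas phase.

In the conductor-like model acetonitrile lowers the barrier by 0.7 kcal/mol and toluene lowers it by 0.4 kcal/mol: the second counts as about the same as in the gas phase.

In SMD acetonitrile lowers the barrier by 1.8 kcal/mol and toluene lowers it by 0.9 kcal/mol.

For acetonitrile SMD leaves the barrier 1.1 kcal/mol below the conductor-like model's, the larger of the two gaps between the models.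

The charges are IAO charges.

The labelled atoms are, as drawn, C1, N8 and N2 of the diazo unit and C9 and C4 of the vinyl unit: at them C1-C9 and N2-C4 form, C1-N8 drops to a single bond, C9-C4 drops to a single bond, and N8-N2 stands double on both sides.

At the transition state the labelled atoms bear 0.25 e less charge, signs aside, than at the reactant end of the path.

Take 100 steps computed alike whose labelled atoms bear over 0.10 e less charge, signs aside, at the transition state: acetonitrile in the conductor-like model lowers the barrier in 31 of them, leaves it about the same in 37 and raises it in 32; this step is among the 31 with the lower barrier; in SMD acetonitrile lowers this step's barrier.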